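The bonds to account for in `C[C@:6]12[N:8]=[N:11][C@H:10]([N:3]=[N:2]1)[C:7](CO)=[CH:5]2>>C[c:6]1[n:8][n:11][cH:10][c:7](CO)[cH:5]1.[N:3]#[N:2]` are C6-N2 and N3-C10. As drawn, from left to right, this step is a retro-Diels-Alder loss of dinitrogen from the bicyclic adduct of an azine and an alkyne. Both of these bonds break, and the drawing holds no new bond between atoms that stand apart in the reactant. The reactant, `C[C@:6]12[CH:5]=[C:7](CO)[C@H:10]([N:11]=[N:8]1)[N:3]=[N:2]2`, is a bicycle with C6 and C10 as its bridgeheads, joined by three bridges of two atoms each: N2 and N3, N8 and N11, C5 and C7. C6 carries a methyl group and C10 a hydrogen atom; the hydroxymethyl group stands on C7, and C5 carries a hydrogen atom. The bridge of N2 and N3 becomes dinitrogen, `[N:3]#[N:2]`, in which N2-N3, drawn double in the reactant, is a triple bond. The other product, `C[c:6]1[cH:5][c:7](CO)[cH:10][n:11][n:8]1`, is a six-membered ring holding two adjacent nitrogen atoms and four carbon atoms. Its ring runs C6, N8, N11, C10, C7, C5. In the drawing of that ring with alternating single and double bonds, C6-N8 rises to a double bond, C10-N11 rises to a double bond, and N11-N8 drops to a single bond. The reactant is drawn with defined stereochemistry at C6 and C10; the product ring has none there. In this class one molecule becomes two; the level is B3LYP-D3(BJ)/def2-SVP in the gas phase, for geometries and harmonic frequencies too; each reaction energy is the difference between the separate, relaxed molecules of the two sides: what the product side has, less what the reactant side has. This step has an electronic reaction energy of -58.8 kcal/mol; with zero-point energy it stands at -61.3 kcal/mol: a correction of -2.5 kcal/mol. Splitting one molecule into two turns some vibrations into free motion; each vibration holds zero-point energy even at absolute zero, and the product side carries less of that energy: the shortfall is the correction. Over all 8,900 computed steps in which one molecule becomes two, whatever their class, none larger than 27 non-hydrogen atoms, the corrections have -3.7 kcal/mol as their median, and four in five of them lie from -5.0 kcal/mol to -2.4 kcal/mol; a step of an unknown class can go by the rule by the count of molecules: take 3.7 kcal/mol off its electronic reaction energy, with a margin of 1.3 kcal/mol. In this class by itself 54 steps are counted: a median correction of -2.4 kcal/mol, with four in five from -2.5 kcal/mol to -2.2 kcal/mol; this step's own correction lies at the lower end of that range. With the class known, take 2.4 kcal/mol off a further step's electronic reaction energy to get the one with zero-point energy, with a margin of 0.2 kcal/mol, and at least four in five of the counted corrections lie that near the median; both margins are on the correction between the two kinds of energy, neither on the level's own error. On this step, by the count of molecules alone, -58.8 kcal/mol less 3.7 kcal/mol gives -62.5 kcal/mol, which lies 1.2 kcal/mol from the computed -61.3 kcal/mol: inside the count's margin of 1.3 kcal/mol. With the class known, -58.8 kcal/mol less 2.4 kcal/mol comes to -61.2 kcal/mol, which leaves 0.1 kcal/mol to the computed -61.3 kcal/mol, inside the class's margin of 0.2 kcal/mol; the nearer estimate is the class's.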